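As drawn in `COC(OC)c1cccc(-[c:9]2[n:1][s:5][c:3](=O)[o:6]2)c1>>COC(OC)c1cccc([C:9]#[N+:1][S-:5])c1.O=[C:3]=[O:6]`, a benzene ring sits on C9 of the five-membered ring, and a carbon bearing two methoxy groups and one hydrogen, a dimethyl acetal, sits on that benzene ring, meta to the position that holds C9.

The step drawn here, read from left to right, is a loss of carbon dioxide from a 1,3,4-oxathiazol-2-one to a nitrile sulfide.

Walk round the five-membered ring of `COC(OC)c1cccc(-[c:9]2[n:1][s:5][c:3](=O)[o:6]2)c1`: C9, N1, S5, C3, O6, and back to C9. The ring holds two carbons and three heteroatoms, and none of its atoms bears a hydrogen. C9 has N1 and O6 as ring neighbours, and its third neighbour is the benzene ring. N1 carries no substituent and stands between C9 and S5. S5 also carries no substituent and stands between N1 and C3. C3 is a carbonyl carbon: it holds an oxygen outside the ring by a double bond, and its ring neighbours are S5 and O6. O6 links C3 back to C9.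

Two bonds break: C9-O6 breaks and S5-C3 breaks. These two cuts lift C3 and O6, with the carbonyl oxygen, out of the ring. No bond forms. The nitrogen-sulfur bond stays in place, and the acetal group and the benzene ring are drawn alike on both sides. C9-N1 rises to a triple bond, and C3-O6 rises to a double bond. The five-membered ring is gone. In `COC(OC)c1cccc([C:9]#[N+:1][S-:5])c1`, C9 bears the benzene ring and the triple bond, N1 bears a formal positive charge, and S5 bears a formal negative charge at the end of the chain. C3 leaves as the central carbon of `O=C=O`.

Gas phase, electronic energies, barriers from the reactant at its lowest located minimum; the geometries come from B3LYP-D3(BJ)/def2-SVP.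

33.4 kcal/mol at B3LYP-D3(BJ)/def2-SVP, 41.0 kcal/mol at ωB97M-V/def2-TZVP: this step's barrier moves by +7.6 kcal/mol between the two.

The 97 steps of its class computed alike show +7.5 kcal/mol in the median for that change, eight of ten between +6.5 kcal/mol and +8.0 kcal/mol: this step lies inside that span.

A next step of this class computed alike: its barrier at B3LYP-D3(BJ)/def2-SVP plus the class's median, give or take 1.0 kcal/mol, is what to expect at ωB97M-V/def2-TZVP: it held in eight of ten or more of these steps.

Held against this step: the sum, 40.9 kcal/mol, lies 0.1 kcal/mol from the barrier at ωB97M-V/def2-TZVP, 41.0 kcal/mol: inside the allowance.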